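What can be read off the structures alone, before any energy is asked for? In the reactant `[H]\N=[C:2](N)/[C:9](C)=[N:8]\[CH:3]=[CH:1]\N` the atom C2 carries an imine nitrogen and an amino group, and it is bonded to C9. C9 bears a methyl group and is double-bonded to N8. N8 is joined to C3, and C3 is double-bonded to C1, which holds an amino group of its own. The chain is open; there is no ring in it.

What has to happen to reach `[H]/N=[C:2](/N)[CH:1](N)[CH:3]=[N+:8]=[C-:9]C`? The amidine carbon leaves one end of the chain and arrives at the other. C2-C9 breaks. C2-C1 forms. C3-C1 drops to a single bond, and C3-N8 rises to a double bond. As drawn, the product has a positive formal charge on N8 and a negative one on C9, with N8 double-bonded to both of its carbon neighbours. C1 now has four single bonds.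

How high is the saddle point for this shift, and how does the number depend on the level at which it is evaluated? A convention is needed before any value means something: energies are given in electronic energy at B3LYP-D3(BJ)/def2-SVP in the gas phase, unless something else is named, and a barrier is counted from the minimum at the reactant end of the path. The saddle point and the minima on both sides of it were optimised at B3LYP-D3(BJ)/def2-SVP; each other level is a single point on those structures.

What does the geometry's own level say of the climb and of the far end? For the migration of C2 the calculation finds a barrier of 57.4 kcal/mol in electronic energy above the minimum at the reactant end of the path at B3LYP-D3(BJ)/def2-SVP in the gas phase. The charge-separated product comes with a reaction energy of 29.4 kcal/mol in electronic energy between the minima at the two ends of the path at B3LYP-D3(BJ)/def2-SVP in the gas phase.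

What is left when the dispersion term is taken away? The single points then give a barrier of 58.5 kcal/mol in electronic energy above the minimum at the reactant end of the path at B3LYP/def2-SVP//B3LYP-D3(BJ)/def2-SVP in the gas phase, beside a reaction energy of 28.5 kcal/mol in electronic energy between the minima at the two ends of the path at B3LYP/def2-SVP//B3LYP-D3(BJ)/def2-SVP in the gas phase. As to the size of that term, at B3LYP-D3(BJ)/def2-SVP, in electronic energy, the D3(BJ) dispersion term lowers the barrier, counted from the minimum at the reactant end of the path, by 1.1 kcal/mol.

And the remaining level? Here the same step has a barrier of 60.6 kcal/mol in electronic energy above the minimum at the reactant end of the path at M06-2X/def2-TZVP//B3LYP-D3(BJ)/def2-SVP in the gas phase, and for the two ends a reaction energy of 29.7 kcal/mol in electronic energy between the minima at the two ends of the path at M06-2X/def2-TZVP//B3LYP-D3(BJ)/def2-SVP in the gas phase. Set against the starting value, going from B3LYP-D3(BJ)/def2-SVP to M06-2X/def2-TZVP//B3LYP-D3(BJ)/def2-SVP, in electronic energy in the gas phase, raises the barrier, counted from the minimum at the reactant end of the path, by 3.3 kcal/mol.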